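The question is which bonds change, and between which named atoms, in the step `c1coc([C:2](=[CH:4]/[CH:6]=[CH2:8])/[CH:5]=[CH:11]\[CH3:1])n1>>c1coc([C:2](/[CH:4]=[CH:6]\[CH3:8])=[CH:5]/[CH:11]=[CH2:1])n1`.

As drawn, from left to right, this step is a [1,7]-sigmatropic hydrogen shift.

A methyl group sits at one end of an open chain of seven carbons: C1 bears H1 and two further hydrogens and is bonded to C11. A methylene end sits at the other: C8 bears two hydrogens and is double-bonded to C6. In between, the chain runs through C11, C5, C2, C4 and C6, and each of these atoms except C2 bears one hydrogen. The chain has three double bonds, C11-C5, C2-C4 and C6-C8, with the single bonds C5-C2 and C4-C6 between them and the single bond C1-C11 at the methyl end. The one substituent on the chain stands on its middle atom: C2 bears an oxazole ring, a five-membered ring of three carbons, one oxygen and one nitrogen, attached through the ring carbon that lies between oxygen and nitrogen. As drawn, C5 and C6 stand on the same side of the double bond C2-C4, and C2 and C1 stand on the same side of the double bond C11-C5.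

H1 is the one atom that changes its partner: the H1-C1 bond breaks and the H1-C8 bond forms. All six carbon-carbon bonds of the chain change as well. C1-C11, C5-C2 and C4-C6 each rise to a double bond, while C11-C5, C2-C4 and C6-C8 each drop to a single bond. No bond of the oxazole ring is among those that change, and the bond that joins the ring to C2 is not among them either. The product has its methyl group at C8 and its methylene end at C1, and without its labels its structure is that of the reactant.

Counted from the reactant at its lowest located minimum; in this class one molecule passes through the saddle point; all at B3LYP-D3(BJ)/def2-SVP, geometries and harmonic frequencies too, as an ideal gas at 298.15 K and 1 atm.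

The Gibbs free energy of activation is the electronic barrier plus the changes in zero-point energy and thermal enthalpy, plus the entropy term, which is minus the temperature times the change in entropy.

A correction of -0.9 kcal/mol leads from 20.6 kcal/mol in electronic energy to 19.7 kcal/mol in free energy.

Over 333 counted reactions of the class: a median of -0.6 kcal/mol, -1.4 kcal/mol to 0.0 kcal/mol for four in five; here it lies inside that range.

Taking 0.6 kcal/mol off the electronic barrier of each of these reactions gave the one in free energy to within 0.8 kcal/mol in at least four cases in five: the margin to keep.

What the median correction gives here, 20.0 kcal/mol, misses the computed 19.7 kcal/mol by 0.3 kcal/mol: inside the margin. On the same geometries the more reliable ωB97M-V/def2-TZVP gives this step an electronic barrier of 28.0 kcal/mol.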